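`[H]/N=C/O[CH2:9][C:8]#[N:4]`

C9-N4 to make, C9-C8 to break: `[H]/N=C/O[CH2:9][C:8]#[N:4]>>[H]/N=C/O[CH2:9][N+:4]#[C-:8]`. A class here gathers steps in which the same bonds change; in this step a carbon-nitrogen bond forms and a carbon-carbon bond breaks; its fellow members are steps that start from one molecule, from two public data sets, recomputed here. For the class it counts which bonds change and which of them share an atom, nothing else in the molecule; no member has more than 10 non-hydrogen atoms. The reactant `[H]/N=C/O[CH2:9][C:8]#[N:4]` is an open chain of six non-hydrogen atoms with no ring anywhere. At one end stands a nitrogen carrying a hydrogen, double-bonded to a carbon that carries a hydrogen of its own and a single bond to the chain oxygen. That oxygen is joined to the methylene carbon C9, which bears two hydrogens and makes its remaining bond to C8. C8 is the carbon of the cyano group and N4 its nitrogen, so C8 has C9 and N4 as its only neighbours, and N4 has C8 alone. One molecule goes in and one comes out, with the same atoms: an isomerisation. Note to self: the atom that trades partners is C9, which starts out on C8 and has to end up on N4, the terminal atom of the chain. In the product `[H]/N=C/O[CH2:9][N+:4]#[C-:8]` the new C9-N4 bond ties the methylene carbon to N4, which now carries a formal positive charge and has C9 and C8 as neighbours, while C8 is the terminal atom with a formal negative charge: an isocyano group on the methylene carbon. Counted from the minimum at the reactant end of the path: electronic energies, gas phase, geometries from B3LYP-D3(BJ)/def2-SVP throughout. -4.7 kcal/mol: by so much this step's barrier moves from B3LYP-D3(BJ)/def2-SVP, 60.5 kcal/mol, to ωB97M-V/def2-TZVP, 55.8 kcal/mol. The 297 steps of its class computed alike show -1.9 kcal/mol in the median for that change, eight of ten between -5.2 kcal/mol and +5.7 kcal/mol: this step lies inside that span. The class moves by -1.9 kcal/mol in the median, by less than its allowance; on a single step the median may help or not; for a next step of this class computed alike, add the class's median to its barrier at B3LYP-D3(BJ)/def2-SVP and allow 7.6 kcal/mol either way for the barrier at ωB97M-V/def2-TZVP: eight of ten or more of the counted steps lay inside. With nothing added this step's barriers at B3LYP-D3(BJ)/def2-SVP and at ωB97M-V/def2-TZVP lie 4.7 kcal/mol apart; adding the median gives 58.6 kcal/mol and leaves 2.8 kcal/mol: within the allowance. This step belongs to the 297 steps counted.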